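`c1cncc([N+:1](=[CH2:5])[CH-:10]/[CH:7]=[CH:9]\[CH3:6])c1>>c1cncc([N:1]([CH3:5])/[CH:10]=[CH:7]\[CH:9]=[CH2:6])c1`

`FC(F)(F)c1ccc([N+:1](=[CH2:5])[CH-:10]/[CH:7]=[CH:9]\[CH3:6])cc1>>FC(F)(F)c1ccc([N:1]([CH3:5])/[CH:10]=[CH:7]\[CH:9]=[CH2:6])cc1`

The two reactions drawn here belong to one class: read from left to right, each is a [1,6] shift of hydrogen from a methyl group, cis to the dipole on the far carbon of the vinyl group, to the methylene end of a vinyl azomethine ylide, giving an N-methyl-1-aminodiene.

Same in both: the skeleton, the labels and the bond changes. In the 3-pyridyl member and the 4-(trifluoromethyl)phenyl member alike, N1 has a formal positive charge and a double bond to the methylene carbon C5. N1 is also bonded to C10, which has the formal negative charge. C10 is joined to C7, C7 is double-bonded to C9, and C9 carries the methyl carbon C6, which holds H6.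

One bond forms and one breaks: H6-C5 forms, H6-C6 breaks. In the same step, C6-C9 rises to a double bond, C7-C10 rises to a double bond, C9-C7 drops to a single bond and N1-C5 drops to a single bond.

The one difference is the aryl group on N1. The 3-pyridyl member has a pyridine ring, attached through the carbon meta to the ring nitrogen. The 4-(trifluoromethyl)phenyl member has a benzene ring with the trifluoromethyl group para to N1. Note the position: N1 has no bond to H6 on either side of the reaction, and it stands next to C5, the atom that gains the bond to H6. So the changed group sits on a neighbour of a bond-gaining atom.

Each product is a neutral amine. N1 bears its aryl group, C5 as a methyl group, and the chain C10, C7, C9, C6, with double bonds C7-C10 and C6-C9 and C6 as a terminal methylene.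

Either member's barrier starts from the reactant at its lowest located minimum; two barriers that lie 1.0 kcal/mol or less apart count as too close to call; the energies in both media rest on the geometries optimised in the gas phase; the barriers are given in electronic energy, all of them at B3LYP-D3(BJ)/def2-SVP.

In the gas phase the barrier is 5.2 kcal/mol for the 3-pyridyl member and 3.3 kcal/mol for the 4-(trifluoromethyl)phenyl member; the 4-(trifluoromethyl)phenyl member's is the lower by 1.9 kcal/mol.

For the 3-pyridyl member the barrier in a conductor-like polarizable continuum model of acetonitrile is 5.3 kcal/mol, for the 4-(trifluoromethyl)phenyl member it is 3.9 kcal/mol, a gap of 1.4 kcal/mol with the 4-(trifluoromethyl)phenyl member as the lower.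

Set against the gas phase, the conductor-like model of acetonitrile moves the 3-pyridyl member's barrier by +0.1 kcal/mol and the 4-(trifluoromethyl)phenyl member's by +0.6 kcal/mol; with its sign, as the 4-(trifluoromethyl)phenyl member's barrier less the 3-pyridyl member's, the gap reads -1.9 kcal/mol and then -1.4 kcal/mol: a move of 0.5 kcal/mol.

Among 41 counted pairs that 49 reactions of the class form, a gap moves by 0.3 kcal/mol in the median where a barrier moves by 0.4 kcal/mol (sizes alone), and by 0.5 kcal/mol or less in eight pairs of ten; counted over the 23 pairs whose gap is called in the gas phase: the same order in the conductor-like model of acetonitrile in 22, the other order in none, too close to call in 1; the count takes in this pair too.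

As for a further pair of this class, carry the gap over from the gas phase to the conductor-like model of acetonitrile unchanged and allow 0.5 kcal/mol, which covers eight cases of ten; a single barrier moves further, though by less than twice as much: 0.4 kcal/mol in the median against 0.3 kcal/mol; how true the continuum model is lies outside these numbers.

The gap of this pair moves by 0.5 kcal/mol, which lies within the 0.5 kcal/mol that covers eight cases of ten; the pair's order holds: the 4-(trifluoromethyl)phenyl member has the lower barrier in the gas phase and in the conductor-like model of acetonitrile.

How often such an estimate holds was counted on some computed cases of the class; for further cases it may hold less often.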